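`O=c1[nH]c2cc(C(F)(F)F)ccc2n1Cc1c[c:2]([Br:1])ccc1O.[Cu:4]<-1([N:3]2CCCC2=O)<-[n]2c(-c3[n]1cccc3)cccc2`

You asked what copper does to this aryl bromide, so start with what stays the same: on both sides Cu4 keeps N3 and both ring nitrogens of its chelating ligand, and the phenol ring keeps its hydroxyl group and the methylene link to the trifluoromethyl benzimidazolone. Here is the step, a bipyridine copper pyrrolidinonate meeting that aryl bromide: `O=c1[nH]c2cc(C(F)(F)F)ccc2n1Cc1c[c:2]([Br:1])ccc1O.[Cu:4]<-1([N:3]2CCCC2=O)<-[n]2c(-c3[n]1cccc3)cccc2>>[Cu:4]<-1([Br:1])([N:3]2C(CCC2)=O)(<-[n]2ccccc2-c2cccc[n]12)[c:2]1cc(c(cc1)O)Cn1c2c(cc(C(F)(F)F)cc2)[nH]c1=O`. What happens here is the cleavage of an aryl-halogen bond at a neutral copper complex, an oxidative addition. The two molecules make up one complex at the start. Behind energies and coordinates stands a neural network potential, OrbMol v2. Now read the metal. At the start Cu4 holds bipyridine and a deprotonated pyrrolidinone. An arrow in the drawing is a bond whose two electrons come from the ligand. The moving atoms are C2 on the phenol ring, its bromine Br1, and Cu4. As the drawing has it, Cu4-C2 and Cu4-Br1 form, and C2-Br1 breaks.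

The drawing leaves some things open. Does the aryl bromide already sit on Cu4 at the start? At the start the aryl halide lies beside the complex and is not bound to Cu4, so the barrier holds its whole approach. Which spin state do the points carry? All three points were computed with paired spins, as a singlet. How far has C2-Br1 stretched by the time Cu4 holds both atoms? C2-Br1 is 1.90 Å in the reactant form, 2.28 Å in the transition structure and 2.93 Å in the product form. Cu4-C2 moves from 2.03 Å in the transition state to 1.90 Å in the product form, and Cu4-Br1 passes from 2.35 Å in the transition state to 2.31 Å in the product form. What happens to the angles at the metal? At the saddle point the angle C2-Cu4-Br1 is 62°, in the product form 88°, and the angle N3-Cu4-C2 goes from 92° at the transition state to 85° in the product form. Does the pyrrolidinone nitrogen stir too? At the saddle point Cu4-N3 is 1.97 Å, in the product form 1.89 Å.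

What does the climb cost, and where does it end? OrbMol v2 was fitted to ωB97M-V/def2-TZVPD; a small network trained at that level on like steps corrected its electronic energies. The electronic energies hold no zero-point energy. Gas-phase electronic energy is meant, measured from the starting form. The transition state stands at an activation barrier of 27.0 kcal/mol. The start is one located arrangement of the partners, in one conformer, which need not be the lowest. The second minimum sits 20.5 kcal/mol above the first, which leaves 6.5 kcal/mol for the reverse step. One nitrogen of the chelating ligand is held only loosely by copper once this step has ended.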